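Which bonds change in this step, and what is attached to the atoms that react?

Begin with the groups as drawn in `Fc1cc(F)cc([N+:7]([CH-:5][CH:1]=[CH2:8])=[CH2:9])c1>>Fc1cc(F)cc([N:7]2[CH:5]=[CH:1][CH2:8][CH2:9]2)c1`. N7 carries three groups: a phenyl ring with two fluorine atoms, both meta to N7; a methylene end, C9, joined to N7 by a double bond; and C5, a carbon bearing one hydrogen. N7 has the formal positive charge and C5 the formal negative charge. C5 is joined by a single bond to C1, and C1 bears one hydrogen and a double bond to C8, a second methylene end.

The step drawn here, read from left to right, is a 1,5-electrocyclisation of a C-vinyl azomethine ylide.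

Take the reactant `[CH2:8]=[CH:1][CH-:5][N+:7](=[CH2:9])c1cc(F)cc(F)c1` along its reacting atoms: they run as an open chain C9, N7, C5, C1, C8, with a methylene carbon at each end. C9 and C8 each carry two hydrogens, and C5 and C1 one each. Neither fluorine sits on a reacting atom, and the phenyl ring stays on N7 on both sides of the arrow.

The chain closes between its two ends: C9-C8 forms, the one new bond as drawn. N7-C9 drops to a single bond, C1-C8 drops to a single bond, and C5-C1 rises to a double bond. The product `Fc1cc(F)cc([N:7]2[CH:5]=[CH:1][CH2:8][CH2:9]2)c1` has a new five-membered ring of N7, C5, C1, C8 and C9, with its one ring double bond between C5 and C1. C8 and C9 are now ring methylene groups, and N7 is neutral and still bears the phenyl ring.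

Barriers from the reactant at its lowest located minimum, in electronic energy, in the gas phase, on geometries optimised at B3LYP-D3(BJ)/def2-SVP. This step's barrier reads 8.3 kcal/mol at B3LYP-D3(BJ)/def2-SVP and 6.7 kcal/mol at ωB97M-V/def2-TZVP, a move by -1.6 kcal/mol. Over 93 steps of the class, computed alike, that change has a median of -1.6 kcal/mol; its middle eight tenths run from -1.9 kcal/mol to -0.6 kcal/mol: this step lies inside that span. Add the class's median to a barrier at B3LYP-D3(BJ)/def2-SVP: in eight of ten or more of these steps the sum lay within 1.0 kcal/mol of the barrier at ωB97M-V/def2-TZVP; on a next step of the class allow for as much. For this step the sum is 6.7 kcal/mol and the barrier at ωB97M-V/def2-TZVP 6.7 kcal/mol: 0.0 kcal/mol apart, within the allowance; with nothing added the two barriers lie 1.6 kcal/mol apart; this step is one of the 93 steps counted.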